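In `CC(=O)/[CH:9]=[S+:5]/[O-:3].CC(C)(C)[C:6]#[CH:1]>>CC(=O)[C@@H:9]1[S:5][O:3][CH:1]=[C:6]1C(C)(C)C` two bonds have to be made, C9-C6 and O3-C1. C9-C6 forms between the carbon of the carbon-sulfur double bond and the alkyne carbon that bears the tert-butyl group. O3-C1 forms between the negatively charged oxygen and the alkyne carbon that bears hydrogen. No bond comes apart altogether as drawn. C9-S5 drops to a single bond. C6-C1 is drawn as a triple bond in the alkyne and as a double bond in the product. The positive charge on S5 and the negative charge on O3 are gone from the product, `CC(=O)[C@@H:9]1[S:5][O:3][CH:1]=[C:6]1C(C)(C)C`. Walking round that product, the ring runs C9, S5, O3, C1, C6 and back to C9: five atoms, with sulfur and oxygen side by side. C9 is a stereocentre in it.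

All four members use one alkyne, `C#CC(C)(C)C`, and all four make these same connections. The one thing that changes on the page is the group on C9. The sulfur compound is `CC(=O)/[CH:9]=[S+:5]/[O-:3]` in the acetyl member, `N#CC/[CH:9]=[S+:5]/[O-:3]` in the cyanomethyl member, `C/[CH:9]=[S+:5]/[O-:3]` in the methyl member and `O=C(/[CH:9]=[S+:5]/[O-:3])C(F)(F)F` in the trifluoroacetyl member. C9 is itself a reacting atom, and each of these groups is attached directly to it.

The drawings sort the members into two pairs. Acetyl and trifluoroacetyl put a carbonyl carbon straight on C9, and beyond that carbonyl stands a methyl group in one and a trifluoromethyl group in the other. Cyanomethyl and methyl put a carbon with only single bonds on C9. In cyanomethyl a methylene carbon separates the cyano group from C9. In every member the reacting atoms form a ring of five atoms at the transition state. The transition states of the acetyl and trifluoroacetyl members are s-trans.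

That leaves three questions about these four members. How high is the barrier for each member? Does some other quantity change from member to member along with that barrier? And how evenly do C9-C6 and O3-C1 come on at the transition state?

Now the energies. Here the level is ωB97M-V/def2-TZVP//B3LYP-D3(BJ)/def2-SVP in the gas phase, energies are told in electronic energy and a barrier is measured from the separated molecules, save where something else is named. Take one member from each pair, as computed: the barrier in electronic energy above the separated molecules at ωB97M-V/def2-TZVP//B3LYP-D3(BJ)/def2-SVP in the gas phase for the acetyl member, 23.8 kcal/mol, and that for the cyanomethyl member, 24.6 kcal/mol, are about the same. The remaining two make the next comparison in the calculation: the barrier in electronic energy above the separated molecules at ωB97M-V/def2-TZVP//B3LYP-D3(BJ)/def2-SVP in the gas phase for the methyl member, 25.9 kcal/mol, and that for the trifluoroacetyl member, 24.9 kcal/mol, are about the same. Across all four members, the calculation finds a range of 2.1 kcal/mol between the lowest and the highest value of the barrier in electronic energy above the separated molecules at ωB97M-V/def2-TZVP//B3LYP-D3(BJ)/def2-SVP in the gas phase in the series.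

The next thing to look at is the bottom of the path, where the five-membered ring is finished. Does the reaction energy change from member to member along with the barrier? In rising order of the reaction energy in electronic energy between the separate, relaxed molecules of the two sides at ωB97M-V/def2-TZVP//B3LYP-D3(BJ)/def2-SVP in the gas phase: the cyanomethyl member, -52.5 kcal/mol, and the trifluoroacetyl member, -51.9 kcal/mol, and the acetyl member, -51.7 kcal/mol, about the same; the methyl member, -48.0 kcal/mol.

That leaves the bonds themselves, at the top of the climb. The bond orders are of Wiberg's kind, in the IAO basis, at B3LYP-D3(BJ)/def2-SVP. The transition state is early in all four members. How far have the two new bonds come at that point? For the pair with a carbonyl carbon on C9, the two forming bonds have made 31% of their change in bond order on average at the transition state of the acetyl member, and the two forming bonds have made 31% of their change in bond order on average at the transition state of the trifluoroacetyl member. For the other pair, the two forming bonds have made 31% of their change in bond order on average at the transition state of the cyanomethyl member, and the two forming bonds have made 31% of their change in bond order on average at the transition state of the methyl member.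

How do C9-C6 and O3-C1 compare within each member? At the transition state of the methyl member, C9-C6 and O3-C1 are about equally far along, and C9-C6 and O3-C1 are about equally far along at the transition state of the cyanomethyl member. Turning to the acetyl member, O3-C1 and C9-C6 are about equally far along at the transition state of the acetyl member. The trifluoroacetyl member has its own values: C9-C6 stands at 28% of its change in bond order at the transition state of the trifluoroacetyl member, and O3-C1 stands at 34% of its change in bond order.

One figure per member speaks to how evenly the two new bonds change. The pair with only single bonds at the carbon on C9 has a synchronicity of 1.00 at the transition state of the methyl member and a synchronicity of 0.99 at the transition state of the cyanomethyl member. The pair with a carbonyl carbon on C9 has a synchronicity of 0.96 at the transition state of the acetyl member and a synchronicity of 0.91 at the transition state of the trifluoroacetyl member.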